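`[Au+:1]<-1(<-[C:5]2N(C)C(C)=C(C)N2C)<-[C:2](c2c([NH2:3])ccc(c2)SC[C@@H]2CCCC[C@H]2C(NCC#N)=O)#[C:4]1C`

On both sides of this step, Au1 stays bonded to C5 of its ring, the aryl ring stays on C2, the methyl stays on C4, and the sulfur-linked chain keeps its cyclohexane and cyanomethyl amide: `[Au+:1]<-1(<-[C:5]2N(C)C(C)=C(C)N2C)<-[C:2](c2c([NH2:3])ccc(c2)SC[C@@H]2CCCC[C@H]2C(NCC#N)=O)#[C:4]1C>>[Au:1](<-[C:5]1N(C)C(C)=C(C)N1C)[C:2]1c2c(ccc(c2)SC[C@@H]2CCCC[C@H]2C(NCC#N)=O)[NH2+:3][C:4]=1C`. What happens here is the attack of an ortho heteroatom on an aryl alkyne bound to gold. The ligands on Au1 at the start include a tetramethyl imidazolylidene carbene; the alkyne C2-C4 lies on the metal side-on. The amino group N3 sits ortho to C2 on the aryl ring. This is a single step of the cycle, from a complex taken as already formed. In the drawing C4-N3 forms, and Au1-C4 breaks. The ring formed holds N3, C4, C2 and the aryl carbons between C2 and N3, and Au1 stays bonded to C2. Both geometries and energies were computed with OrbMol v2, a neural network potential. The whole is a cation with one charge, computed without a counterion.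

The forecaster was given the structures, the type of step, the method and a remark on the start, but no number. The forecaster reasoned that the carbene, a strong donor, left the gold cation a moderate acceptor that still drew enough density from the alkyne to make C4 electrophilic. It judged that the aryl on C2 stabilised positive charge better than the methyl on C4, so that electronics favoured attack at C2, yet that the tether forced attack at C4, an endo closure in which gold had to slip toward C2. It took the ortho amine for a decent nucleophile with its lone pair partly delocalised into the ring, and it reasoned that the bending of the alkyne and the strain of the closure argued for a modest barrier. It judged the sulfide, cyclohexane and cyanomethyl amide to be spectators, apart from small conformational effects. It reasoned that a carbon-carbon pi bond traded for a carbon-nitrogen sigma bond, with a strong gold-vinyl bond and a new ring, stood against an ammonium left without a base to stabilise it and the lost aromatic conjugation of the nitrogen lone pair. The forecaster mistakenly held that the cation could still spread its charge toward an electron-rich, enamine-like framework, though the ammonium N3 has no lone pair and cannot share its charge by resonance; the forecaster settled on mild exothermicity. The saddle was pictured as roughly midway and slightly early, with gold already slipping away from C4.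

OrbMol v2 aims to copy ωB97M-V/def2-TZVPD, and a small network taught at this level on similar steps corrected the electronic energies. The electronic energies hold no zero-point energy. The scale is gas-phase electronic energy, from the first minimum. The step carries a barrier that comes to 14.0 kcal/mol. One starting conformer underlies the barrier. The guess for the barrier, 13.0 kcal/mol, ended up 1.0 kcal/mol too low. The second minimum sits 6.1 kcal/mol below the first; the forecast of -6.0 kcal/mol for the end minus the start came out 0.1 kcal/mol too high. The profile also holds a return barrier of 20.1 kcal/mol.

C4-N3 is 2.31 Å in the transition structure and 1.52 Å at the end; on C4-N3 at the saddle the forecaster named 2.00 Å, which is 0.31 Å too short. At the start Au1-C4 is 2.24 Å, at the transition state 2.75 Å, at the end 3.08 Å; for Au1-C4 in the transition structure the forecast stood at 2.65 Å, 0.10 Å too short. Au1-C2 is 2.22 Å at the start, 2.09 Å in the transition structure and 2.04 Å at the end, and C2-C4 goes from 1.23 Å through 1.26 Å at the saddle point to 1.33 Å. At the saddle point the angle Au1-C2-C4 comes to 108°; it is 75° at the start and 130° at the end. Au1-C5 is 2.03 Å at the start, 2.04 Å at the saddle point and 2.05 Å at the end; the angle C5-Au1-C2 is 173° at the transition state and 176° at the end.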